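Student: How close can somebody come to the transition state of this carbon shift from the drawn structures alone?

Let us begin with what the forecaster could see. It had the reactant `C=[C:3](O)[C:5](=[O:9])[C:4](N)=[C:2](N)N` and the product `C=[C:3](O)[C:2](N)(N)[C:4](N)=[C:5]=[O:9]`, the list of bonds that change, the method and the medium. It saw no energy, no distance and no bond order from the calculation.

The drawings themselves tell a plain story. In the reactant, C3 carries a hydroxyl group and a terminal methylene, and it is bonded to the carbonyl carbon C5. C5 is bonded to C4, which bears an amino group, and C4 is doubly bonded to C2, which bears two amino groups. In the product, C3 sits on C2. So C3-C2 forms and C5-C3 breaks. C5-C4 rises to a double bond, and C4-C2 drops to a single bond. The four atoms C3, C5, C4 and C2 make up the ring of the transition state.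

Now the reasoning toward the guesses. The forecaster pictured C3 bridging C5 and C2 across C4, and it thought that such a tight arrangement would be costly. It reasoned that the amino groups on C2 should push electron density toward the carbonyl oxygen, which should ease that cost somewhat. Against this, the forecaster argued that conjugation between the diamino end and the carbonyl would be lost, so the barrier should lie above that of ordinary pericyclic steps. For the geometry, the forecaster expected both changing bonds to be stretched, with neither made nor gone. It expected the two lengths to be close to each other, so the saddle point should be central.

Then the calculation. On the course of the reaction, the path has a single stage. At the saddle point the calculation gives 1.93 Å for C3-C2 and 1.93 Å for C5-C3 at the transition state. For reference it gives a C5-C3 distance of 1.52 Å at the reactant end of the path, and it gives a C3-C2 distance of 1.54 Å at the product end of the path. A word on definitions: bond orders are Wiberg bond orders in the IAO basis and charges are IAO charges, at B3LYP-D3(BJ)/def2-SVP. By that measure, C3-C2 stands at 53% of its change in bond order at the transition state, and C5-C3 stands at 57% of its change in bond order. Around the rest of the ring the calculation gives a bond order of 1.49 for C5-C4 and a bond order of 0.99 for C4-C2.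

Next the energies, with their convention: what follows is electronic energy at ωB97M-V/def2-TZVP on geometries from B3LYP-D3(BJ)/def2-SVP in the gas phase wherever nothing else is named, with each barrier counted from the minimum at the reactant end of the path. The calculation gives a barrier of 72.3 kcal/mol in electronic energy above the minimum at the reactant end of the path at ωB97M-V/def2-TZVP//B3LYP-D3(BJ)/def2-SVP in the gas phase. Across the whole step it gives a reaction energy of 32.1 kcal/mol in electronic energy between the minima at the two ends of the path at ωB97M-V/def2-TZVP//B3LYP-D3(BJ)/def2-SVP in the gas phase.

Now item by item. On the place of the saddle point: the blind forecast that the transition state would be central holds: the saddle point is central. On one of the two distances: the blind forecast of 2.05 Å for C3-C2 at the transition state came out 0.12 Å too long, which counts as a hit. On the other distance: the forecast of 2.10 Å for C5-C3 came out 0.17 Å too long. On the barrier: the blind forecast of 42.0 kcal/mol for the barrier in electronic energy above the minimum at the reactant end of the path at ωB97M-V/def2-TZVP//B3LYP-D3(BJ)/def2-SVP in the gas phase came out 30.3 kcal/mol too low.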